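Start with the groups around the reacting atoms in `CCOc1cc[c:6]([O:3][C:9](C)=[S:4])cc1>>CCOc1cc[c:6]([S:4][C:9](C)=[O:3])cc1`. As drawn, from left to right, this step is a 1,3 shift of an aryl group from oxygen to sulfur in O-aryl thiono compounds. What sits on C6? C6 is a carbon of a benzene ring, and the ring carries an ethoxy group on the carbon para to C6. The substituent on C6 itself is O3, which links the ring to C9. And what does C9 bear? It carries a methyl group, O3 through a single bond and S4 through a double bond, and S4 has no other partner. You are looking at a thionoacetate ester of para-ethoxyphenol. Any formal charges? None are drawn on either side. O3 and S4 are both bonded to C9, so the sulfur stands two bonds from O3 and three bonds from C6. Which bonds have to change? At the ring, C6-S4 forms and C6-O3 breaks. At the acetyl carbon, C9-S4 drops to a single bond and O3-C9 rises to a double bond. What is new in the product? It is a thioester: the ring is now bound through S4, and C9 bears O3 as its carbonyl oxygen. Harmonic frequencies, geometries and energies all come from B3LYP-D3(BJ)/def2-SVP; an ideal gas, 1 atm, 298.15 K; both barriers are heights above the reactant at its lowest located minimum; throughout this class one molecule passes through the saddle point. From electronic to Gibbs free energy a barrier adds three changes: zero-point energy, thermal enthalpy, and entropy times minus the temperature. The correction of -1.5 kcal/mol carries this step's electronic barrier, 43.9 kcal/mol, to the barrier in free energy, 42.4 kcal/mol. 253 steps counted for the class: a median correction of -1.1 kcal/mol, four in five between -1.8 kcal/mol and -0.4 kcal/mol; this step's correction lies inside that range. An estimate for a further step of the class: its electronic barrier with 1.1 kcal/mol taken off, give or take 0.7 kcal/mol; at least four counted steps in five bear that out. 43.9 kcal/mol less 1.1 kcal/mol leaves 42.8 kcal/mol; computed: 42.4 kcal/mol; the gap, 0.4 kcal/mol, lies inside the margin.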